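A: Two reactions to set side by side: `C[O:8][C:1](=O)[CH:2](N)[C:5]#N>>N[CH:2]=[C:1]=O.C[O:8][C:5]#N` and `C[C:6](C)([O:11]N)[CH2:12][NH2:9]>>C[C:6](C)([NH2:9])[CH2:12][O:11]N`, the first reaction and the second reaction in that order.
B: Start with the first reaction. What goes in?
A: One molecule, `C[O:8][C:1](=O)[CH:2](N)[C:5]#N`. It is a methyl ester. C1 is the ester carbonyl carbon, joined to the carbonyl oxygen, to the methoxy oxygen O8 and to C2. C2 carries one hydrogen, an amino group and a cyano group, and C5 is the cyano carbon.
B: Which bonds change?
A: The methoxy oxygen moves from the carbonyl carbon to the cyano carbon. C1-O8 breaks and O8-C5 forms. The cyano group leaves the carbon that held it: C2-C5 breaks. C2-C1 rises to a double bond.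
B: And the shape at the saddle point?
A: C1, C2, C5 and O8 are the reacting atoms, and at the transition state they form a ring of four atoms.
B: What is there at the end that was not there at the start?
A: Two molecules. `N[CH:2]=[C:1]=O` is a ketene with an amino group on C2; its oxygen and its nitrogen are the unlabelled atoms that the ester already had on C1 and C2. `C[O:8][C:5]#N` is methyl cyanate: the methyl group is still on O8, O8 is now on C5, and the triple bond from C5 to nitrogen is drawn as it was.
B: How high is the barrier, and from where is it counted?
A: All barriers here stand at ωB97M-V/def2-TZVP on geometries from B3LYP-D3(BJ)/def2-SVP in the gas phase; each barrier is counted from the minimum at the reactant end of the path. Temperature 298.15 K; zero-point and thermal terms from the frequencies at B3LYP-D3(BJ)/def2-SVP. The barrier of the first reaction, kind by kind, in kcal/mol: 82.5 (electronic energy), 79.7 (with zero-point energy), 79.7 (enthalpy), 80.1 (free energy, harmonic, 1 atm), 80.0 (free energy, low modes after Grimme, 1 M).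
B: Now the second reaction. What goes in?
A: Again one molecule, `C[C:6](C)([O:11]N)[CH2:12][NH2:9]`. It has single bonds only. C6 carries two methyl groups, the oxygen O11 and the methylene carbon C12. O11 bears an amino group of its own, with an unlabelled nitrogen. C12 bears the amino nitrogen N9.
B: Which bonds change here?
A: The oxygen moves to the methylene carbon, and the amino nitrogen moves to the carbon with the two methyl groups. C6-O11 breaks and C12-O11 forms. C12-N9 breaks and C6-N9 forms. That makes two bonds that form and two that break. The carbon-carbon bond between the two sites is drawn single on both sides.
B: And the shape at the saddle point?
A: C6, N9, C12 and O11 are the reacting atoms, and at the transition state they form a ring of four atoms.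
B: What is there at the end?
A: One molecule, `C[C:6](C)([NH2:9])[CH2:12][O:11]N`. C6 now carries the amino nitrogen N9 beside its two methyl groups. C12 carries O11, which keeps its own nitrogen.
B: And its barrier in the same five kinds of energy?
A: For the second reaction, in kcal/mol: 84.0 in electronic energy, 80.2 with zero-point energy, 80.4 as an enthalpy, 79.9 as a free energy (harmonic, 1 atm), 80.0 as a free energy (low modes after Grimme, 1 M).
B: Where do the two stand apart, and where are they alike?
A: On the count of molecules and on hydrogen, the first reaction's one reactant molecule ends as two molecules, the second reaction's stays one; in neither is a hydrogen among the atoms whose bonds form or break. The drawings show other things as well. Each reaction has four labelled atoms, and each transition state is a ring of four atoms. In the first reaction one bond forms, two break and one rises to a double bond; in the second reaction two bonds form and two break. The first reaction starts with a carbonyl group and a cyano group and ends with a ketene and a cyanate; the second reaction has no multiple bond at either end.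
B: An oxygen changes its carbon partner in each?
A: Yes. In the first reaction it is O8, with a methyl group on it. In the second reaction it is O11, with an amino group on it. The amino nitrogen of the first reaction is unlabelled and keeps its carbon. The amino nitrogen N9 of the second reaction is one of the atoms that move.
B: What does zero-point energy do to each barrier?
A: In the calculation, zero-point energy shifts the second reaction's barrier by -3.8 kcal/mol and the first reaction's by -2.8 kcal/mol; 1.0 kcal/mol lies between the two steps, and the lower one is the second reaction's.
B: And the step from enthalpy to free energy?
A: For that step, from enthalpy to free energy (harmonic, 1 atm) the first reaction's barrier shifts by +0.4 kcal/mol and the second's by -0.5 kcal/mol: the two steps are about the same.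
B: How do the two zero-point steps sit among other computed reactions of their kinds?
A: Among its own kind, -2.8 kcal/mol is the first reaction's zero-point step; the 1,588 computed reactions in which one molecule ends as more have a median of -4.2 kcal/mol, with the first tenth at -6.1 kcal/mol and the last at -2.3 kcal/mol: it lies between the two tenths. Likewise, -3.8 kcal/mol is the second reaction's zero-point step; the 5,363 computed reactions in which one molecule stays one have a median of -2.2 kcal/mol, with the first tenth at -3.9 kcal/mol and the last at -0.9 kcal/mol: it lies between the two tenths.
B: The fifth kind of energy changes the standard state. What does that do?
A: Moving the standard state from 1 atm to 1 M leaves both free-energy barriers as they are: in each reaction one species goes in and one saddle point comes out.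
B: Which barrier is the higher, kind by kind?
A: For this pair, the second reaction's barrier is the higher by 1.5 kcal/mol in electronic energy; in free energy (low modes after Grimme, 1 M) nothing is left of the gap: the two are equal.
B: Is there a usual run among such pairs in the zero-point step?
A: Against the run of pairs of this kind, of which 66 in 100 show it, the reaction whose molecule ends as more does not have the lower zero-point step.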